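`C[O:9]/[CH:7]=[CH:4]\[C:1](=O)NO`

Start with the drawing: a methoxy group sits on C7 through O9, C7 is double-bonded to C4, and C4 carries the carbonyl carbon C1: `C[O:9]/[CH:7]=[CH:4]\[C:1](=O)NO>>C[O:9][C:1](=O)NO.[CH:7]#[CH:4]`. Sorted by what happens to the bonds, this step stands with steps that start from one molecule, from a public data set, recomputed alike, in which likewise a carbon-oxygen bond forms, a carbon-carbon bond breaks, a carbon-oxygen bond breaks and a carbon-carbon double bond becomes a triple bond. In the steps of one class the same bonds change and the same ones share an atom; the members have at most 10 non-hydrogen atoms. The reactant is one open-chain molecule, an enol ether joined to a hydroxamic acid. C7 and C4 each carry one hydrogen, and O9 carries a methyl group. As drawn, O9 and C1 stand on the same side of the double bond. C1 carries a carbonyl oxygen and a nitrogen, and that nitrogen bears one hydrogen and a hydroxyl group. Four bonds change in the step. C1-O9 forms. C1-C4 breaks, and C7-O9 breaks. C7-C4 rises to a triple bond. At the saddle point, C1, C4, C7 and O9 form a ring of four atoms. The products are two separate molecules. C1 now bears the methoxy group where C4 stood, which makes a methyl carbamate with a hydroxyl group on its nitrogen. C7 and C4 now make up ethyne, each bearing one hydrogen. Barriers from the minimum at the reactant end of the path, in electronic energy, in the gas phase, on geometries optimised at B3LYP-D3(BJ)/def2-SVP. This step's barrier is 93.0 kcal/mol at B3LYP/def2-SVP and 91.3 kcal/mol at B3LYP-D3(BJ)/def2-SVP: it moves by -1.7 kcal/mol. Its class, 87 steps computed alike, has a median of +0.1 kcal/mol for that change, with eight of ten from -0.6 kcal/mol to +0.7 kcal/mol: this step lies under the lower end of that span. A small median move, +0.1 kcal/mol: the allowance is what to mind; for a next step computed alike expect the barrier at B3LYP-D3(BJ)/def2-SVP within 0.7 kcal/mol of its barrier at B3LYP/def2-SVP plus the class's median: it held in eight of ten or more of these steps. Left as it stands, this step's 93.0 kcal/mol at B3LYP/def2-SVP lies 1.7 kcal/mol from its barrier at B3LYP-D3(BJ)/def2-SVP; the sum with the median, 93.1 kcal/mol, is 1.8 kcal/mol off, outside the allowance; on this step the median added makes the miss larger, not smaller. This step is itself among the 87 steps counted.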